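In `C[N+:1](C)([O-:7])[CH2:2][CH2:6]C1CCC1>>C[N:1](C)[OH:7].C1CC([CH:6]=[CH2:2])C1`, two methyl groups, an oxygen O7 and a methylene carbon C2 sit on the nitrogen N1 of the reactant. The step drawn here, read from left to right, is a Cope elimination.

N1 carries a formal positive charge and O7 a formal negative charge, and these two atoms are bonded to each other. C2 carries two hydrogens and is bonded to C6. C6 carries H6, one further hydrogen and a cyclobutyl group. The ring of that group holds four carbon atoms, and none of them bears a label. Along the named atoms the reactant reads as a chain: O7 is bonded to N1, N1 to C2, C2 to C6 and C6 to H6. The two ends of this chain are O7 and H6.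

The drawing demands four changes, all in the same step. H6-C6 breaks and H6-O7 forms, so H6 ends on the oxygen. C2-N1 breaks, which separates the nitrogen from the carbon skeleton and leaves two molecules where there was one. C6-C2, a single bond in the reactant, rises to a double bond. The bond between nitrogen and oxygen stays in place, and both methyl groups stay on N1.

New in the hydroxylamine `C[N:1](C)[OH:7]` is the hydroxyl group, with O7 bearing the former H6 and N1 bearing no formal charge. New in `[CH2:2]=[CH:6]C1CCC1` is the terminal carbon-carbon double bond, with the cyclobutyl group and one hydrogen on C6 and two hydrogens on C2.

Both barriers count from the reactant at its lowest located minimum, at B3LYP-D3(BJ)/def2-SVP in the gas phase, with geometries and harmonic frequencies of that level; in this class one molecule passes through the saddle point. Added here is the change in zero-point energy, the energy that a molecule's vibrations keep even at absolute zero. This reaction's barrier: 19.4 kcal/mol in electronic energy, 14.6 kcal/mol with zero-point energy; the correction is -4.8 kcal/mol. In the 63 reactions counted for this class the median correction is -4.3 kcal/mol, four in five from -4.8 kcal/mol to -3.5 kcal/mol. What to try on a further reaction of the class: take off 4.3 kcal/mol, allow a margin of 0.8 kcal/mol; at least four cases in five stayed inside that. 19.4 kcal/mol less 4.3 kcal/mol leaves 15.1 kcal/mol; computed: 14.6 kcal/mol; the gap, 0.5 kcal/mol, lies inside the margin.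

How often such an estimate holds was counted on some computed cases of the class; for further cases it may hold less often.

B3LYP-D3(BJ)/def2-SVP puts this step's electronic barrier too low: on the same geometries ωB97M-V/def2-TZVP gives 27.5 kcal/mol.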